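The forecaster could see the two drawn molecules, the list of bonds that change and the method to be used; it could see no energy, no distance and no bond order. What anyone can read off the drawings is this: partner A is `[CH3:4][C:6](=[O:8])C(N)=O`, which bears H4, C4, C6 and O8, and partner B is `[CH2:7]=[N:3]C`, which bears N3 and C7. The whole change is `C[N:3]=[CH2:7].NC(=O)[C:6](=[O:8])[CH3:4]>>C[N:3]([O:8][C:6](C(N)=O)=[CH2:4])[CH3:7]`. The methyl group next to the ketone carbonyl gives up a hydrogen, so C4-H4 breaks. That hydrogen goes to the methylene carbon of the imine, so C7-H4 forms. The ketone oxygen bonds to the imine nitrogen, so N3-O8 forms. In the drawn product C6-C4 rises to a double bond, C6-O8 drops to a single bond, and C7-N3 drops to a single bond. The reacting atoms close a ring of six at the transition state. The primary amide group on C6 is carried along unchanged, and so is the methyl group on N3.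

From these drawings the forecaster reasoned that the trade is a poor one. It argued that the new nitrogen-oxygen bond should be weak, while two pi bonds would have to be given up. The forecaster thought that the neighbouring amide carbonyl could help the new alkene somewhat, but that this would fall short of paying for the loss. It therefore expected a step with hardly any energy to spare, or one that costs energy, and it inferred that the transition state should lie toward the product side. The forecaster also reasoned that the lone pairs on nitrogen and oxygen would repel each other on approach, and it expected a costly climb for that reason too. For the hydrogen transfer it expected the old bond at C4 to be clearly stretched and the new bond at C7 to be close to made.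

Now to what the optimised structure has. At the start the hydrogen is an ordinary methyl hydrogen, with C4-H4 measuring 1.10 Å at the reactant end of the path. In the saddle-point geometry the calculation finds C4-H4 measuring 1.75 Å at the transition state. On this breaking bond, the forecast of 1.42 Å for C4-H4 was 0.33 Å too short. The same hydrogen seen from the imine carbon gives C7-H4 measuring 1.19 Å, against C7-H4 measuring 1.10 Å at the product end of the path. The blind forecast of 1.28 Å for C7-H4 at the transition state was 0.09 Å too long, which counts as a hit. The third contact in the ring is the one between the two heteroatoms, with N3-O8 measuring 1.98 Å and N3-O8 measuring 1.45 Å at the product end of the path.

Distances alone say only so much about how much bonding is there, and bond orders help; the bond orders are of Wiberg's kind, in the IAO basis and the charges are IAO charges, at B3LYP-D3(BJ)/def2-SVP. Counted that way, C4-H4 has covered 80% of the way to its product bond order at the transition state, and C7-H4 has covered 74% of the way to its product bond order. For the heteroatom link, N3-O8 has covered 44% of the way to its product bond order. As for the sequence of that link and the hydrogen's arrival, along the path C7-H4 changes before N3-O8, and along the path the bonds change in one stage. Over the whole set, the three forming and breaking bonds have made 66% of their change in bond order on average at the transition state. Regarding where the saddle point sits, the blind forecast that the transition state would be late holds: this is a late transition state.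

The motion over the top is marked by a single imaginary frequency of 444i cm-1, and within it C4-H4 makes up 63% of the stretching of the three forming and breaking bonds in the imaginary mode. Electron flow between the two molecules can be read from the fragment charges: partner A has taken up 0.03 e of charge at the transition state.

What remains is the price of the climb. For the energies, the level is ωB97M-V/def2-TZVP//B3LYP-D3(BJ)/def2-SVP in the gas phase and the energies are given in electronic energy, unless something else is named; a barrier is counted from the separated molecules. The computed result is a barrier of 58.2 kcal/mol in electronic energy above the separated molecules at ωB97M-V/def2-TZVP//B3LYP-D3(BJ)/def2-SVP in the gas phase. Set against that, the blind forecast of 38.0 kcal/mol for the barrier in electronic energy above the separated molecules at ωB97M-V/def2-TZVP//B3LYP-D3(BJ)/def2-SVP in the gas phase was 20.2 kcal/mol too low.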